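The structures as drawn are `c1cc([C:5]#[C:2][CH2:4][B:1]2OCCO2)co1.FC[CH:8]=[O:9]>>FC[C@@H:8]([C:5](c1ccoc1)=[C:2]=[CH2:4])[O:9][B:1]1OCCO1`. C5, one end of the triple bond, carries a furan ring; C2, the other end, carries the methylene carbon C4, and C4 carries B1, a boron atom held with two oxygen atoms in a five-membered ring. In the aldehyde, the carbonyl carbon C8 carries a fluoromethyl group and a hydrogen atom, and O9 is its oxygen. Comparing the two sides, C5-C8 forms, B1-O9 forms and C4-B1 breaks. O9-C8 drops to a single bond, C2-C4 rises to a double bond, and the triple bond C5-C2 ends as a double bond. Boron passes from C4 to O9. At the transition state the reacting atoms form a ring of six atoms: B1, C4, C2, C5, C8 and O9. As drawn, from left to right, this step is a propargylboration of an aldehyde, in which the far end of the triple bond takes the carbonyl carbon over a ring of six.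

Several questions stand open. How high is the saddle point of this step above its starting molecules? How far does that number move when one kind of energy takes the place of another, and in which direction? Where does the step end?

Unless something else is named, barriers are counted from the separated molecules and given in electronic energy, in the gas phase, at ωB97M-V/def2-TZVP//B3LYP-D3(BJ)/def2-SVP. The bare electronic energy comes first: the calculation places the saddle point at a barrier of 5.2 kcal/mol in electronic energy above the separated molecules at ωB97M-V/def2-TZVP//B3LYP-D3(BJ)/def2-SVP in the gas phase. Zero-point energy is the vibrational energy that a molecule retains in its lowest vibrational state. With this term included, the saddle point stands at a barrier of 6.9 kcal/mol in electronic energy with zero-point energy above the separated molecules at ωB97M-V/def2-TZVP//B3LYP-D3(BJ)/def2-SVP in the gas phase. As for the shift itself, at B3LYP-D3(BJ)/def2-SVP in the gas phase, electronic energy with zero-point energy in place of electronic energy raises the barrier, counted from the separated molecules, by 1.7 kcal/mol. Enthalpy is the next kind, and the step shows a barrier of 5.5 kcal/mol in enthalpy above the separated molecules at ωB97M-V/def2-TZVP//B3LYP-D3(BJ)/def2-SVP in the gas phase. As for its shift, at B3LYP-D3(BJ)/def2-SVP in the gas phase, enthalpy in place of electronic energy moves the barrier, counted from the separated molecules, by 0.3 kcal/mol: the two values count as about the same.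

Free energy comes next, in its harmonic form, with a barrier of 23.4 kcal/mol in free energy (harmonic, 1 atm) above the separated molecules at ωB97M-V/def2-TZVP//B3LYP-D3(BJ)/def2-SVP in the gas phase. The corresponding shift is stated plainly: at B3LYP-D3(BJ)/def2-SVP in the gas phase, free energy (harmonic, 1 atm) in place of electronic energy raises the barrier, counted from the separated molecules, by 18.2 kcal/mol. The treatment of the low modes is the following choice, and the saddle point then stands at a barrier of 22.3 kcal/mol in free energy (low modes after Grimme, 1 atm) above the separated molecules at ωB97M-V/def2-TZVP//B3LYP-D3(BJ)/def2-SVP in the gas phase. The standard state is the remaining choice. The harmonic treatment comes to a barrier of 21.5 kcal/mol in free energy (harmonic, 1 M) above the separated molecules at ωB97M-V/def2-TZVP//B3LYP-D3(BJ)/def2-SVP in the gas phase. The treatment after Grimme comes to a barrier of 20.4 kcal/mol in free energy (low modes after Grimme, 1 M) above the separated molecules at ωB97M-V/def2-TZVP//B3LYP-D3(BJ)/def2-SVP in the gas phase.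

The path closes with a reaction energy of -32.7 kcal/mol in electronic energy between the minima at the two ends of the path at B3LYP-D3(BJ)/def2-SVP in the gas phase. The step has a reaction energy of -31.9 kcal/mol in electronic energy between the minima at the two ends of the path at ωB97M-V/def2-TZVP//B3LYP-D3(BJ)/def2-SVP in the gas phase.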